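Can you walk me through `CC(C)/[CH:6]=[S+:4]/[O-:1].COC[C:3](C)=[CH2:7]>>COC[C@:3]1(C)[C@@H:6](C(C)C)[S:4][O:1][CH2:7]1`: which bonds change, and how high is the barrier?

Start with the bonds. C6-C3 forms and O1-C7 forms, and these are two new bonds that neither reactant has at the outset. C6-S4 drops to a single bond, and C3-C7 drops to a single bond. No bond breaks outright, so every atom of both reactants ends up in the one product.

Now take each reactant in turn. In `CC(C)/[CH:6]=[S+:4]/[O-:1]`, C6 carries one hydrogen and an isopropyl group and is doubly bonded to S4, and S4 in turn carries O1. As drawn, S4 bears a formal positive charge and O1 a formal negative charge. Read along the chain, this is a three-atom unit with C6 at one end and O1 at the other.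

In `[CH2:7]=[C:3](C)COC`, C3 and C7 are joined by a double bond. C7 is a methylene end with two hydrogens. C3 carries a methyl group and a methoxymethyl group, so it has no hydrogen of its own.

Next, match the ends: C6 joins C3, and O1 joins C7. The three-atom unit and the two alkene carbons thereby close a ring. Walk around it in `COC[C@@:3]1(C)[CH2:7][O:1][S:4][C@@H:6]1C(C)C`: from C3 to C6, on to S4, on to O1, on to C7 and back to C3, which makes a five-membered ring. S4 now has C6 and O1 as its neighbours, and the drawn product has no formal charges. C3 has four carbon neighbours: C6, C7, the methyl carbon and the methylene carbon of the methoxymethyl group. C6 keeps its hydrogen and its isopropyl group, and the drawing fixes a configuration at both C3 and C6.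

At the saddle point the reacting atoms form a ring of five atoms, and the transition state is endo.

Energies are electronic, at B3LYP-D3(BJ)/def2-SVP; the barrier is counted from the complex of the two partners; each number in a solvent rests on single points at the gas-phase geometries and is set against the gas phase; 0.5 kcal/mol or less counts as about the same.

The calculation finds a barrier of 18.3 kcal/mol in the gas phase.

In acetonitrile the conductor-like model raises the barrier by 1.6 kcal/mol and SMD raises it by 1.1 kcal/mol.

In toluene the conductor-like model raises the barrier by 0.9 kcal/mol and SMD raises it by 0.5 kcal/mol: the second counts as about the same as in the gas phase.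

In the conductor-like model the barrier comes out 0.7 kcal/mol higher in acetonitrile than in toluene.

By charge is meant the IAO charge.

The labelled atoms are C6, S4 and O1 of the three-atom unit and C3 and C7 of the alkene; at them C6-C3 and O1-C7 form, and C6-S4 and C3-C7 drop to a single bond.

Signs aside, the labelled atoms bear 0.54 e less charge at the transition state than at the reactant end of the path.

Of every 100 steps computed alike whose labelled atoms bear over 0.10 e less charge, signs aside, at the transition state, acetonitrile in the conductor-like model lowers the barrier in 31, leaves it about the same in 35 and raises it in 34: this step is one of the 34 with the higher barrier; in SMD acetonitrile raises this step's barrier. Oxidised sulfur needs a larger basis than def2-SVP. B3LYP-D3(BJ)/def2-SVP puts this step's gas-phase barrier too low: on the same geometries ωB97M-V/def2-TZVP gives 27.5 kcal/mol.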